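What the forecaster could see in this case was confined to the drawn structures, the bonds that change, the level of theory, the medium and the question put to it. What it could not see was any number of the calculation. The reaction as drawn is `C[CH:7]([C:8](N)=[O:6])[NH2:2].O[OH:1]>>C[CH:7]([O:1]O)[C:8](N)([OH:6])[NH2:2]`, and partner A is `C[CH:7]([NH2:2])[C:8](N)=[O:6]`, which bears N2, O6, C7 and C8, and partner B is `O[OH:1]`, which bears O1 and H1. On the left, N2 is bonded to C7 and O6 is the carbonyl oxygen on C8. On the right, N2 is bonded to C8, O1 is bonded to C7 and the former H1 is bonded to O6, and C8 carries two nitrogens and a hydroxyl oxygen. Read from the drawing, C8-N2, O6-H1 and C7-O1 form, O1-H1 and C7-N2 break, and C8-O6 drops to a single bond.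

The forecaster reasoned that the amino group would migrate from C7 to C8 while O1 took its place and H1 passed to O6. The nitrogen was thought to stay partly bonded to both carbons during the move. The forecaster pictured a compact and highly ordered arrangement with N2 bridging C7 and C8. The forecaster reasoned that the barrier would have to pay for such order and for the loss of an amide carbonyl, with partner B as a weak nucleophile and a weak proton donor. The forecaster argued that the product would lie uphill of the reactants, and that the transition state should therefore resemble the product. The forecaster expected the new bond at C8 to be well formed at the transition state and H1 to stand closer to O6 than to O1, since protonation of O6 should make C8 electrophilic enough to accept N2. The forecaster inferred a barrier, a C8-N2 distance and an O6-H1 distance from these considerations, along with a late transition state.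

The calculation locates a saddle point with a single imaginary frequency of 652i cm-1, and the path has a single stage. For the bond to the migrating nitrogen, the optimised structure has C8-N2 at 1.50 Å at the transition state, against C8-N2 at 1.45 Å at the product end of the path. The blind forecast of 1.85 Å for C8-N2 at the transition state was 0.35 Å too long. Turning to the proton, the saddle point shows O6-H1 at 1.10 Å, against O6-H1 at 0.97 Å at the product end of the path. The blind forecast of 1.15 Å for O6-H1 at the transition state was 0.05 Å too long, which counts as a hit. The bond that the proton leaves appears as O1-H1 at 1.42 Å, against O1-H1 at 0.99 Å at the reactant end of the path. At C7 the departing nitrogen appears as C7-N2 at 1.83 Å at the transition state, against C7-N2 at 1.47 Å at the reactant end of the path. The incoming oxygen at that carbon appears as C7-O1 at 2.37 Å at the transition state, against C7-O1 at 1.44 Å at the product end of the path.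

To put these bonds on one scale, the charges are IAO charges and the bond orders are of Wiberg's kind, in the IAO basis, at B3LYP-D3(BJ)/def2-SVP. C8-N2 stands at 83% of its change in bond order at the transition state, and O6-H1 stands at 62% of its change in bond order. O1-H1 stands at 62% of its change in bond order, while C7-N2 stands at 46% of its change in bond order. On the oxygen side of C7, C7-O1 stands at 20% of its change in bond order. On average the several forming and breaking bonds stand at 55% of their change in bond order. As to the position of the transition state on the path, the blind forecast that the transition state would be late does not hold: this is a central transition state. Its timing carries a synchronicity of 0.80 at the transition state. Along the path C7-O1 lags behind C8-N2, and along the path O6-H1 and O1-H1 change together. In the motion across the saddle point, O1-H1 makes up 50% of the stretching of the several forming and breaking bonds in the imaginary mode, and O6-H1 makes up 22% of the stretching of the several forming and breaking bonds in the imaginary mode.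

The charges describe the same structure from another side. Between the partners, partner A has given up 0.24 e of charge at the transition state, and partner B has taken up 0.24 e of charge at the transition state. On the oxygen of partner B the calculation has O1 with a charge of -0.39 e at the reactant end of the path, beside O1 with a charge of -0.51 e at the transition state. The migrating nitrogen carries N2 with a charge of -0.55 e at the reactant end of the path, beside N2 with a charge of -0.40 e at the transition state. For the frontier orbitals of the two partners, the gap from the HOMO of partner B to the LUMO of partner A at B3LYP-D3(BJ)/def2-SVP, 7.9 eV, is larger than the gap from the HOMO of partner A to the LUMO of partner B at B3LYP-D3(BJ)/def2-SVP, 7.2 eV.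

The energies of the step remain, and energies are given in electronic energy at ωB97M-V/def2-TZVP//B3LYP-D3(BJ)/def2-SVP in the gas phase, unless something else is named, and a barrier is counted from the complex of the two partners. The balance between the two ends is a reaction energy in electronic energy between the minima at the two ends of the path at ωB97M-V/def2-TZVP//B3LYP-D3(BJ)/def2-SVP in the gas phase that comes to 12.5 kcal/mol. The climb to the saddle point comes out as a barrier of 74.0 kcal/mol in electronic energy above the complex of the two partners at ωB97M-V/def2-TZVP//B3LYP-D3(BJ)/def2-SVP in the gas phase. The blind forecast of 58.0 kcal/mol for the barrier in electronic energy above the complex of the two partners at ωB97M-V/def2-TZVP//B3LYP-D3(BJ)/def2-SVP in the gas phase was 16.0 kcal/mol too low.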